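Student: Which bonds have to be made and broken in `c1n[cH:1][n:3][n:9][cH:6]1.COC(=O)[C:2]#[C:8]C(F)(F)F>>COC(=O)[c:2]1[cH:1]nc[cH:6][c:8]1C(F)(F)F.[N:9]#[N:3]`?

Tutor: Two new carbon-carbon bonds have to be made, C6-C8 and C1-C2, and two ring bonds to nitrogen have to be broken, C6-N9 and N3-C1. The step drawn here, read from left to right, is a Diels-Alder reaction of a triazine or pyridazine with an alkyne in which dinitrogen leaves in the same kinetic step. From the saddle point the path followed at this level leads down to the aromatic ring and dinitrogen and passes the bicyclic adduct's geometry without stopping at a minimum.

Now take the molecules one at a time. The molecule on the left is a triazine, a six-membered ring of three nitrogens and three carbons. N3 and N9 are neighbours in that ring. C1 is bonded to N3, C6 is bonded to N9, and each of these two carbons carries one hydrogen. The third ring nitrogen has no label; it is bonded to C1 and to an unlabelled ring carbon, and that carbon is bonded to C6.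

The other reactant is an alkyne, with a triple bond between C2 and C8. C2 carries a methyl ester group: its carbonyl carbon is bonded to C2, and its second oxygen carries the methyl group. C8 carries a trifluoromethyl group, a carbon with three fluorines. Neither C2 nor C8 has a hydrogen.

The product side holds two molecules. One is dinitrogen, N9 and N3 joined by a triple bond. The other is a pyridine, a six-membered ring of one nitrogen and five carbons. Its ring atoms in order are the unlabelled nitrogen, C1, C2 with the ester group, C8 with the trifluoromethyl group, C6 and the unlabelled carbon. C8-C2, the triple bond of the alkyne, is a ring bond of the pyridine.

The comparison is of electronic energies in the gas phase; the geometries come from B3LYP-D3(BJ)/def2-SVP and stay the same at both levels; reaction energies are differences between the separate, relaxed molecules of the two sides. At M06-2X/def2-TZVP this step's reaction energy is -108.2 kcal/mol; at ωB97M-V/def2-TZVP it is -108.8 kcal/mol, a shift of -0.6 kcal/mol. Within the class, over 156 counted steps, shifts run from -2.0 kcal/mol to -0.8 kcal/mol in eight cases of ten, with a median of -1.3 kcal/mol; among those counted, this step lies over that span. As to a further step of the class, take 1.3 kcal/mol off its reaction energy at M06-2X/def2-TZVP to estimate the one at ωB97M-V/def2-TZVP, give or take 0.7 kcal/mol (how far the span above reaches from its median); what the margin covers is the shift's spread among the counted steps, not the error of either level. Worked on this step, -108.2 kcal/mol less 1.3 kcal/mol makes -109.5 kcal/mol; the calculation at ωB97M-V/def2-TZVP has -108.8 kcal/mol, 0.7 kcal/mol away, inside the margin; since the margin is the span's longer side, a step beyond the end nearer the median can still lie inside it.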